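How far along its path does the saddle point of this step lie, and does the step go with its class?

Let us take this slowly and begin at the reactant end of the path, before any bond has started to change, by writing the reaction down: `CCC[Si:2](C)(C)[N:3](C)[C:7](C)=[O:1]>>CCC[Si:2](C)(C)[O:1]/[C:7](C)=[N:3]/C`. The step drawn here, read from left to right, is a 1,3-shift of a silyl group from nitrogen to oxygen.

Now read the left-hand structure atom by atom. It is an amide whose nitrogen, N3, carries a silyl group. Si2 has four neighbours: N3, two methyl groups and a propyl chain. N3 has three neighbours: Si2, a methyl group of its own and C7. C7 is the carbonyl carbon of an acetyl group: it bears a methyl group, is joined to N3 by a single bond as drawn, and holds O1 by a double bond. O1 has C7 as its one neighbour. Walk along the reacting atoms from one end to the other and you meet Si2, N3, C7 and O1, in that order. The two ends of this chain, Si2 and O1, share no bond in the reactant.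

Turn to the right-hand structure. It is an imidate whose oxygen carries the silyl group. Si2 again has four neighbours: the two methyl groups, the propyl chain and now O1. O1 stands between Si2 and C7. C7 still bears its methyl group, and N3 still bears its own, but N3 now has two neighbours, C7 and that methyl group.

Set the two sides next to each other and the changes can be read off. Si2-O1 forms, and this new bond joins the two ends of the chain. Si2-N3 breaks. N3-C7 rises to a double bond. C7-O1 drops to a single bond. That makes four bonds that change in the same step: one made, one broken and two that change their order. The methyl groups on N3 and C7 and the three carbon groups on Si2 are carried along unchanged. The place of the saddle point on the path is read from the two bonds at silicon, the one that forms and the one that breaks.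

How far a bond has come means the share that it has made of its change in Wiberg bond order between the path's two ends; energies are electronic, at B3LYP-D3(BJ)/def2-SVP, in the gas phase, counted from the minimum at the reactant end of the path. 17.2 kcal/mol is the barrier, +3.8 kcal/mol the reaction energy. At the saddle point Si2-O1 measures 2.01 Å (bond order 0.40) and Si2-N3 measures 2.03 Å (bond order 0.47). At the saddle point the two forming and breaking bonds have come 48% of their way on the mean; its class, 120 steps computed alike, has a median of 51%, with eight of ten from 48% to 55%: this step lies at the lower edge of that span, within a point of its end. Of these steps the half with a reaction energy of +4.6 kcal/mol or under has its saddle points at a median of 49%, the other half at 52%: 3 points apart, the less uphill half the less far along, but step by step the tie is weak (a correlation of +0.49 between reaction energy and progress; under +0.50): in this class the two halves do not part clearly; this step is of the less uphill half. Three classes computed alike, in the order of their median reaction energies, each with that median and with the median of how far the bonds have come at its saddle points: 255 steps of the kind a loss of carbon dioxide from a dioxazolone to an isocyanate (the Lossen type): -46.1 kcal/mol, 45%; 97 steps of the kind a ring closure of an N-acyl nitrile imine to a 1,3,4-oxadiazole: -31.8 kcal/mol, 16%; this step's own class, 120 steps: +4.6 kcal/mol, 51%. On a next step of this step's class allow for 4 points to either side of the class's median: eight of ten or more of its steps lie within that. At the more reliable ωB97M-V/def2-TZVP the median reaction energy for the ring closure of an N-acyl nitrile imine to a 1,3,4-oxadiazole would be about -41 kcal/mol in place of -31.8 kcal/mol.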